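Notes to self on this step: `O=c1o[cH:6][cH:9][cH:3][cH:8]1.CC(=O)N(C)[C:1](C)=[CH2:5]>>CC(=O)N(C)[C@@:1]1(C)[C@H:6]2OC(=O)[C@H:8]([CH:3]=[CH:9]2)[CH2:5]1`. The left partner `O=c1[cH:8][cH:3][cH:9][cH:6]o1` is a six-membered ring. C6 sits next to the ring oxygen and C8 sits next to the carbonyl carbon, with C9 and C3 between them. In the right partner `[CH2:5]=[C:1](C)N(C)C(C)=O`, C1 carries a methyl group and the amide nitrogen, and C5 is a bare methylene end. The step drawn here, read from left to right, is a Diels-Alder reaction of a 2-pyrone with an alkene. C8-C5 and C6-C1 are the two bonds that form. As drawn, C5-C1 drops to a single bond, C3-C9 rises to a double bond, and C8-C3 and C9-C6 end up as single bonds.

The forecaster reasoned that the carbonyl group and the ring oxygen would drain the ring of electrons. The nitrogen lone pair should push density onto C5, which would make C5 the nucleophilic end. A methylene end meeting C8 should be an easy contact. C1 would be reluctant to bond to C6 since it would become a quaternary carbon. The forecaster concluded that C8-C5 would change before C6-C1. The forecaster reasoned that a charged intermediate would lack a stabilizing group (a mistake, since the amide nitrogen would stabilize a positive charge on C1), and that the path should run in one stage. The forecaster expected a moderate barrier since the favorable pairing would be offset by the stabilization given up in the ring and by the quaternary center. A central transition state was expected too.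

For energies from here on, energies are given in electronic energy at B3LYP-D3(BJ)/def2-SVP in the gas phase, unless something else is named, and a barrier is counted from the complex of the two partners. For the bonds, charges are IAO charges and bond orders are Wiberg bond orders in the IAO basis. The atoms to watch are C8 and C5, then C6 and C1: 4% into the stretch of the path in which the bonds change, the electronic energy at B3LYP-D3(BJ)/def2-SVP in the gas phase stands at 14.4 kcal/mol above the complex of the two partners; C8-C5 is 2.57 Å long (bond order 0.07), C6-C1 is 2.68 Å long (0.05).

Where does the transition state lie? The transition state lies at 50% of the stretch of the path in which the bonds change. The blind forecast that the transition state would be central holds: the two forming bonds have made 44% of their change in bond order at the transition state, on average: by that measure (under 40% early, over 60% late) it is central; where it lies on the way, in per cent of the stretch, is another measure.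

How high is the saddle point? The calculation gives a 31.9 kcal/mol barrier in electronic energy above the complex of the two partners at ωB97M-V/def2-TZVP//B3LYP-D3(BJ)/def2-SVP in the gas phase. Beside it stands a 29.4 kcal/mol barrier in electronic energy above the complex of the two partners at B3LYP-D3(BJ)/def2-SVP in the gas phase. The blind forecast of 22.0 kcal/mol for the barrier in electronic energy above the complex of the two partners at B3LYP-D3(BJ)/def2-SVP in the gas phase came out 7.4 kcal/mol too low.

Do C8-C5 and C6-C1 change together or one after the other? C8-C5 is half changed at 51% of the stretch of the path in which the bonds change; C6-C1 is half changed at 57% of that stretch. The blind forecast that C8-C5 would change before C6-C1 along the path has the numbers leaning in its favor: they put C8-C5 ahead, though not by enough on every measure for a firm call. Now the profile: the forecast that the path would run in one stage holds: the path has a single stage.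

Back to C8-C5 and C6-C1 once more: 96% into the stretch of the path in which the bonds change, the electronic energy at B3LYP-D3(BJ)/def2-SVP in the gas phase stands at 1.3 kcal/mol above the complex of the two partners; C8-C5 is 1.65 Å long (bond order 0.91), C6-C1 is 1.76 Å long (0.85). The point at 96% of that stretch is not the path's end: its energy stands 8.8 kcal/mol above the minimum at the product end of the path. The calculation finds a reaction energy in electronic energy between the minima at the two ends of the path at B3LYP-D3(BJ)/def2-SVP in the gas phase that comes to -7.5 kcal/mol. This step's reaction energy is better taken from ωB97M-V/def2-TZVP, which on the same geometries gives -15.4 kcal/mol.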